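Which bonds change in the step `CCO[C:7](=[O:8])[N:9](C)[Si:3](C)(C)C>>CCO/[C:7]([O:8][Si:3](C)(C)C)=[N:9]\C`, and what barrier does the calculation give for it? The bond Si3-O8 has to be made and the bond Si3-N9 has to be broken. As drawn, from left to right, this step is a 1,3-shift of a silyl group from nitrogen to oxygen. The reactant is an open-chain carbamate. Its carbonyl carbon, C7, has three neighbours: O8, joined by a double bond; N9, joined by a single bond; and the oxygen of the ethoxy group, also joined by a single bond. O8 is bonded to C7 alone. N9 has three neighbours: C7, one methyl group and Si3. Si3 has four neighbours: N9 and three methyl groups, and with these it makes up the trimethylsilyl group. The reacting atoms form the chain Si3, N9, C7, O8, in which N9 and O8 are both attached to C7. Si3 and O8 are unbonded in the reactant, with N9 and C7 lying between them. Two further bonds of this chain change in the same step: N9-C7 rises to a double bond, and C7-O8 drops to a single bond. New in the product are Si3-O8 and the double bond N9-C7: O8 now bears Si3, and N9 bears its methyl group and C7. The ethyl group, the oxygen that joins it to C7, the methyl group on N9 and the three methyl groups on Si3 are the same in both structures. Neither structure has a ring. Reactant and product are neutral isomers. Geometries from B3LYP-D3(BJ)/def2-SVP; on them electronic energies in the gas phase, barriers from the reactant at its lowest located minimum. -1.3 kcal/mol: by so much this step's barrier moves from M06-2X/def2-TZVP, 22.6 kcal/mol, to ωB97M-V/def2-TZVP, 21.3 kcal/mol. That move has a median of -1.3 kcal/mol in its class (77 steps computed alike) and runs from -1.7 kcal/mol to -0.8 kcal/mol in eight of ten: this step lies inside that span. For a next step of this class computed alike: add the class's median to the barrier at M06-2X/def2-TZVP and allow for 0.5 kcal/mol: so near the sum came to the barrier at ωB97M-V/def2-TZVP in eight of ten or more of these steps. On this step itself 22.6 kcal/mol with the median added gives 21.3 kcal/mol, 0.0 kcal/mol from the 21.3 kcal/mol at ωB97M-V/def2-TZVP: within that allowance.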